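What does the drawing really put next to the reacting atoms? The step as drawn is `CC/[CH:4]=[CH:8]/COC/[CH:7]=[CH:2]/[CH:3]=[CH2:6]>>CC[C@H:4]1[CH2:6][CH:3]=[CH:2][C@@H:7]2COC[C@@H:8]21`. As drawn, from left to right, this step is an intramolecular Diels-Alder reaction. An ethyl group sits on C4, and C4 is joined by a double bond to C8. C8 carries a methylene group, which leads through the ether oxygen to a second methylene group on C7. C7 is double-bonded to C2, C2 is single-bonded to C3, and C3 is double-bonded to C6, a methylene end that carries no other group. So C7 and C8 are tied to each other through that chain. Two bonds form, C6-C4 and C7-C8. C4-C8, C6-C3 and C2-C7 drop to single bonds, and C3-C2 rises to a double bond. The drawn product holds a six-membered ring fused to a five-membered ring with the oxygen in it.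

The forecaster reasoned that both new bonds should develop in one transition state with no intermediate, so that the path would run in one stage. It reasoned that the chain should hold C7 close to C8, so C7-C8 would change before C6-C4. The forecaster expected the ethyl group on C4 to hold C6-C4 back. The forecaster reasoned that an alkene with no electron-withdrawing group would offer no polarization to lower the barrier. The forecaster pictured the transition state of such an unpolarized reaction as central.

Now the calculation, and first its terms. The level is B3LYP-D3(BJ)/def2-SVP in the gas phase, the energies are given in electronic energy and a barrier is counted from the minimum at the reactant end of the path, unless something else is named. Here by bond order is meant the Wiberg bond order in the IAO basis.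

How long are C6-C4 and C7-C8 at a point on the climb? 25% into the stretch of the path in which the bonds change, the electronic energy at B3LYP-D3(BJ)/def2-SVP in the gas phase stands at 16.0 kcal/mol above the minimum at the reactant end of the path; C6-C4 is 2.49 Å long (bond order 0.14), C7-C8 is 2.47 Å long (0.13).

Where does the transition state lie? The transition state comes at 46% of the stretch of the path in which the bonds change. On its position, the blind forecast that the transition state would be central does not hold: judged by how far the bond changes have come at the transition state, 34% on average (under 40% early, over 60% late), the transition state is early; the per cent of the stretch says where it lies on the way, which is another measure.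

How high is that transition state? The calculation gives a barrier of 24.3 kcal/mol at ωB97M-V/def2-TZVP//B3LYP-D3(BJ)/def2-SVP in the gas phase, in electronic energy, above the minimum at the reactant end of the path. Beside it stands a barrier of 19.7 kcal/mol at B3LYP-D3(BJ)/def2-SVP in the gas phase, in electronic energy, above the minimum at the reactant end of the path. The blind forecast of 28.0 kcal/mol for the barrier in electronic energy above the minimum at the reactant end of the path at B3LYP-D3(BJ)/def2-SVP in the gas phase was 8.3 kcal/mol too high.

Does either of C6-C4 and C7-C8 run ahead at the transition state? C6-C4 and C7-C8 are about equally far along at the transition state. The blind forecast that C7-C8 would change before C6-C4 along the path is one that the numbers lean against: they have the two bonds about level on the climb and put C6-C4 ahead beyond the transition state, though not by enough on every measure for a firm call. As for the stages, the forecast that the path would run in one stage holds: along the path the bonds change in one stage.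

And what do C6-C4 and C7-C8 look like beyond the transition state? 73% into the stretch of the path in which the bonds change, the electronic energy at B3LYP-D3(BJ)/def2-SVP in the gas phase stands at 5.5 kcal/mol above the minimum at the reactant end of the path; C6-C4 is 1.92 Å long (bond order 0.79), C7-C8 is 1.99 Å long (0.73). The path goes on beyond the point at 73% of that stretch: the energy there is still 42.6 kcal/mol above the minimum at the product end of the path. The whole step carries a reaction energy of -37.1 kcal/mol at B3LYP-D3(BJ)/def2-SVP in the gas phase, in electronic energy, between the minima at the two ends of the path.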